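The forecaster reasoned from the drawing alone, and it thought at once of the ring these two molecules would close. The drawing is `[CH:7]#[N+:6][NH-:9].CCOC[C:1]#[CH:3]>>CCOC[c:1]1[cH:7][n:6][nH:9][cH:3]1`. As drawn, from left to right, this step is a 1,3-dipolar cycloaddition of a nitrile imine to an alkyne. Partner A is `[CH:7]#[N+:6][NH-:9]`, which bears N6, C7 and N9, and partner B is `[CH:3]#[C:1]COCC`, which bears C1 and C3. In partner A, C7 is triple-bonded to N6, which carries the formal plus charge, and N6 is joined to N9, which carries the formal minus charge and one hydrogen. In partner B the triple bond runs between C1, which bears the ethoxymethyl group, and C3, the terminal carbon with its hydrogen. Reading across the arrow, two bonds form, C7-C1 and N9-C3, and the product holds a five-membered ring made of C1, C7, N6, N9 and C3. Every heavy atom of both partners ends up in the product, and the ethoxymethyl group stays on C1 as a side chain.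

The forecaster reasoned that the ethoxymethyl group would do little to polarise the alkyne. It argued that nothing on the alkyne should help the barrier, and it thought the side chain might push the barrier up a little. The forecaster reasoned that forming the ring should release a great deal of energy, and it expected an early transition state with both forming bonds still long. It reasoned as well that C7-C1 should be the longer of the two forming bonds, since C1 would be the harder carbon to approach and the carbon end of the dipole would reach farther.

Anyone who makes rings for a living wants to see the shape at the top of the climb before asking how high the top is. Start with the carbon-carbon contact. The optimised structure has C7-C1 at 2.34 Å at the transition state. The forecast of 2.35 Å for C7-C1 was 0.01 Å too long, which counts as a hit. The carbon-nitrogen contact on the other side of the ring comes next, with N9-C3 at 2.39 Å. The forecast of 2.25 Å for N9-C3 was 0.14 Å too short, which counts as a hit. For scale, the path ends with C7-C1 at 1.42 Å at the product end of the path and N9-C3 at 1.36 Å.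

Lengths alone give only part of the shape, and the bonding comes next. For that, bond orders are Wiberg bond orders in the IAO basis and charges are IAO charges, at B3LYP-D3(BJ)/def2-SVP. The new links show a C7-C1 bond order of 0.23 at the transition state and an N9-C3 bond order of 0.21. How far have they come on the way to the product? C7-C1 has made 17% of its change in bond order, and N9-C3 has made 16% of its change in bond order. On average the two forming bonds stand at 17% of their change in bond order, with a synchronicity of 0.98 at the transition state. The blind forecast that the transition state would be early holds: the transition state is early. Among the bonds already drawn in the partners, the same structure has a C1-C3 bond order of 2.63 at the transition state, a C7-N6 bond order of 2.13 and an N6-N9 bond order of 1.50. Looking along the whole path, the path runs in one stage.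

Now the energies. The level is ωB97M-V/def2-TZVP//B3LYP-D3(BJ)/def2-SVP in the gas phase, the energies are given in electronic energy and a barrier is counted from the complex of the two partners, unless something else is named. From one end of the path to the other, the calculation gives a -108.5 kcal/mol reaction energy at ωB97M-V/def2-TZVP//B3LYP-D3(BJ)/def2-SVP in the gas phase, in electronic energy, between the minima at the two ends of the path. The height of the top can be split into what it costs to bend each partner and what the two bent partners get back from each other. The 10.3 kcal/mol of electronic energy to distort partner A, the 5.2 kcal/mol of electronic energy to distort partner B and the electronic interaction energy of -10.0 kcal/mol between them add up to the barrier of 5.5 kcal/mol in electronic energy above the separated molecules at B3LYP-D3(BJ)/def2-SVP in the gas phase. Turning to the frontier orbitals of the two partners, the gap from the HOMO of partner B to the LUMO of partner A at B3LYP-D3(BJ)/def2-SVP, 6.6 eV, is smaller than the gap from the HOMO of partner A to the LUMO of partner B at B3LYP-D3(BJ)/def2-SVP, 7.1 eV. Last of all comes a barrier of 11.2 kcal/mol at ωB97M-V/def2-TZVP//B3LYP-D3(BJ)/def2-SVP in the gas phase, in electronic energy, above the complex of the two partners. The blind forecast of 14.0 kcal/mol for the barrier in electronic energy above the complex of the two partners at ωB97M-V/def2-TZVP//B3LYP-D3(BJ)/def2-SVP in the gas phase was 2.8 kcal/mol too high.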